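For the step `N#CC[C:5]#[N+:9][S-:4].CC(=O)O[CH:6]=[C:1](C)C>>CC(=O)O[C@@H:6]1[S:4][N:9]=[C:5](CC#N)[C:1]1(C)C`, which bonds are made and lost, what stands at the reacting atoms, and what margin does a further step of its class call for?

The step drawn here, read from left to right, is a 1,3-dipolar cycloaddition of a nitrile sulfide to an alkene.

C5-C1 and S4-C6 are the two bonds to be made, and no bond breaks outright as drawn. C1-C6, the double bond of the alkene, drops to a single bond. C5-N9 is a triple bond in the nitrile sulfide and a double bond in the product. On the left stand two molecules. In the nitrile sulfide, the chain C5, N9, S4 has a formal positive charge on N9 and a formal negative charge on S4. C5 carries a cyanomethyl group, its one other neighbour in that molecule. In the alkene, C6 carries one hydrogen and the oxygen of an acetate group, and C1 carries two methyl groups. On the right stands one uncharged molecule, a five-membered ring of S4, N9, C5, C1 and C6, with sulfur and nitrogen as neighbours. S4 has one bond in the nitrile sulfide and two in the ring. C5 has three neighbours in the ring. C6 is drawn with a defined configuration, the one stereocentre of the product.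

Both levels are run on one set of geometries, from B3LYP-D3(BJ)/def2-SVP; reaction energies are differences between the separate, relaxed molecules of the two sides; electronic energies in the gas phase are used throughout. This step's reaction energy reads -49.1 kcal/mol at B3LYP-D3(BJ)/def2-SVP and -46.3 kcal/mol at B3LYP-D3(BJ)/def2-TZVP, a shift of +2.8 kcal/mol. Within the class, over 792 counted steps, the same change of level shifts the reaction energy by +3.6 kcal/mol in the median, by +2.7 kcal/mol to +4.7 kcal/mol in eight of ten; this step is among those counted and lies inside that span. For a further step of this class, add 3.6 kcal/mol to the value at B3LYP-D3(BJ)/def2-SVP, and the result estimates that step's reaction energy at B3LYP-D3(BJ)/def2-TZVP, allowing 1.1 kcal/mol, as far as that span reaches from the median; what the margin covers is the shift's spread among the counted steps, not the error of either level. Worked on this step, -49.1 kcal/mol plus 3.6 kcal/mol makes -45.5 kcal/mol, where B3LYP-D3(BJ)/def2-TZVP gives -46.3 kcal/mol, a gap of 0.8 kcal/mol, inside the margin. B3LYP-D3(BJ)/def2-TZVP puts this step's reaction energy too high: on the same geometries ωB97M-V/def2-TZVP gives -58.9 kcal/mol.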